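`C[S@+:2]([CH-:7]c1ccco1)[C:4](C)(C)[CH3:9]>>C[S:2][CH2:7]c1ccco1.C[C:4](C)=[CH2:9]`

`C[S@+:2]([CH-:7]C1CC1)[C:4](C)(C)[CH3:9]>>C[S:2][CH2:7]C1CC1.C[C:4](C)=[CH2:9]`

One class holds both reactions shown: taken from left to right as drawn, either one is an alpha',beta elimination of a free sulfonium ylide over five centres, the ylide carbon taking the beta hydrogen, giving an alkene and a sulfide.

One group differs between the two structures: C7 carries a five-membered ring with one oxygen in the 2-furyl member and a three-membered ring of carbons in the cyclopropyl member. The bond changes are the same in both members. The left-hand side is a single molecule, a sulfonium ylide. S2 bears a formal plus charge and is bonded to a methyl group, to C7 and to C4, the quaternary carbon of a tert-butyl group. C7 bears a formal minus charge. H9 stands on C9, one of the methyl carbons of that tert-butyl group. The right-hand side is two separate molecules, a sulfide and an alkene, neither with a formal charge. The new bond is H9-C7. H9-C9 is lost and C4-S2 breaks. C9-C4 rises to a double bond, the one of the alkene. The varied group stands directly on C7, an atom whose bonds change, on both sides of the reaction: on the ylide carbon at the left, and on the methylene carbon bonded to S2 at the right. It ends up in the sulfide.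

Lower means further towards the negative; at 1.0 kcal/mol or less apart, two reaction energies are too close to call; for both members the reaction energy is taken between the separate, relaxed molecules of the two sides, right-hand side less left-hand side; structures are not part of the comparison: reactants and products are the gas-phase ones in both media; the level B3LYP-D3(BJ)/def2-SVP and electronic energy are common to the four reaction energies.

The 2-furyl member has a reaction energy of -20.7 kcal/mol in the gas phase, the cyclopropyl member one of -31.1 kcal/mol; the difference comes to 10.4 kcal/mol, and the lower value belongs to the cyclopropyl member.

Taken in a conductor-like polarizable continuum model of acetonitrile, the reaction energy is -20.9 kcal/mol in the 2-furyl member's case and -31.4 kcal/mol in the cyclopropyl member's: the cyclopropyl member is lower in reaction energy by 10.5 kcal/mol.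

Subtracting the 2-furyl member's reaction energy from the cyclopropyl member's gives the energy of a formal exchange: the cyclopropyl member's reaction forwards, the 2-furyl member's backwards.

The 2-furyl member's reaction energy shifts by -0.2 kcal/mol between the gas phase and the conductor-like model of acetonitrile; the cyclopropyl member's shifts by -0.3 kcal/mol; the difference reads -10.4 kcal/mol in the gas phase and -10.5 kcal/mol in the conductor-like model of acetonitrile and so changes by 0.1 kcal/mol.

For 45 counted pairs from 38 reactions of the class, this change of medium shifts a reaction energy by 0.8 kcal/mol and the difference within a pair by 0.5 kcal/mol, median sizes; in eight pairs out of ten the difference changes by at most 1.0 kcal/mol; ranking is possible in the gas phase for 33 pairs: in the conductor-like model of acetonitrile the ranking comes out the same in 32, opposite in none, too close to call in 1; the pairs counted for the class include this pair.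

If a further pair from the class is to be judged, carry the difference in the gas phase over unchanged; eight times out of ten the difference in the conductor-like model of acetonitrile lies within 1.0 kcal/mol of that; in 32 of the 33 ranked pairs the lower member stays the same; a difference changes by 0.5 kcal/mol in the median, a reaction energy on its own shifts by 0.8 kcal/mol: more, though not twice as much; whether the continuum model is right in itself, these counts do not say.

For this pair the rule is off by 0.1 kcal/mol, a miss within the 1.0 kcal/mol that covers eight pairs in ten; and the cyclopropyl member keeps the lower reaction energy from the gas phase to the conductor-like model of acetonitrile.

How often such an estimate holds was counted on some computed cases of the class; for further cases it may hold less often.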